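Question: which bonds does the step `c1ccc([CH:7]=[N+:4]=[N-:8])cc1.N#CC[C:2]#[CH:5]>>N#CC[C:2]1=[CH:5][C@H:7](c2ccccc2)[N:4]=[N:8]1` make and change, and what stands at each reacting atom?

In `[N-:8]=[N+:4]=[CH:7]c1ccccc1` a phenyl ring and one hydrogen sit on C7, the carbon of the diazo unit. C7 is double-bonded to N4, which carries the positive formal charge, and the terminal N8 carries the negative one. In `[CH:5]#[C:2]CC#N` the triple bond joins C2 and C5: C5 is the terminal alkyne carbon and bears one hydrogen, and C2 bears a cyanomethyl group, whose cyano group lies one methylene away from C2. The step drawn here, read from left to right, is a 1,3-dipolar cycloaddition of a diazo compound to an alkyne.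

The product `N#CC[C:2]1=[CH:5][C@H:7](c2ccccc2)[N:4]=[N:8]1` is neutral and holds one five-membered ring of three carbons and two nitrogens. Two bonds form: C7-C5 joins the diazo carbon to the terminal alkyne carbon, and N8-C2 joins the terminal nitrogen to the carbon with the side chain. C7-N4 drops to a single bond. C5-C2, a triple bond in the alkyne, is a double bond in the product. No bond breaks outright. C7 now holds the phenyl ring, its hydrogen, C5 and N4, and is drawn as a stereocentre with one defined configuration. The cyanomethyl group stands on ring atom C2, next to N8.

The geometries come from B3LYP-D3(BJ)/def2-SVP and stay the same at both levels; each reaction energy is taken between the separate, relaxed molecules of the two sides; all energies are electronic energies in the gas phase. From B3LYP-D3(BJ)/def2-SVP to B3LYP-D3(BJ)/def2-TZVP this step's reaction energy goes from -52.3 kcal/mol to -48.0 kcal/mol; the shift is +4.3 kcal/mol. Within the class, over 479 counted steps, the shift has a median of +5.4 kcal/mol, eight of ten from +4.5 kcal/mol to +7.5 kcal/mol; this step is among those counted and lies under that span. For a further step in this class, add 5.4 kcal/mol to its reaction energy at B3LYP-D3(BJ)/def2-SVP to estimate the one at B3LYP-D3(BJ)/def2-TZVP; 2.1 kcal/mol is the margin, as far as that span reaches from the median; what the margin covers is the shift's spread among the counted steps, not the error of either level. Applied to this step, the rule turns -52.3 kcal/mol into -46.9 kcal/mol (plus 5.4 kcal/mol); the calculation at B3LYP-D3(BJ)/def2-TZVP has -48.0 kcal/mol; the difference, 1.1 kcal/mol, is inside the margin; since the margin is the span's longer side, a step beyond the end nearer the median can still lie inside it. With the geometries unchanged, a better level, ωB97M-V/def2-TZVP, gives this step a reaction energy of -56.4 kcal/mol.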